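In the step `[CH:1](CN(C(c1cn(C)nc1C(F)(F)F)=O)c1[c:3]csc1-c1ccccc1)=[CH2:9]>>c12[c:3]([C@H:1](CN1C(=O)c1c(C(F)(F)F)nn(C)c1)[CH2:9])csc2-c1ccccc1`, the reactant has its radical centre at C3 of a thiophene ring. The ring carbon beside C3 carries the amide nitrogen. That nitrogen bears the allyl group, with C1 as the inner alkene carbon and C9 as the terminal one. The nitrogen also bears the acyl group of a pyrazole ring with methyl and trifluoromethyl substituents. A phenyl group sits on the thiophene carbon between the nitrogen-bearing carbon and sulfur.

The change drawn is a closure of a five-membered ring by an aryl radical onto an allyl group. C1-C3 forms, and C9-C1 turns into a single bond. In the product the unpaired electron sits on C9.

The forecaster reasoned that an aryl-type sigma radical would be very reactive because its electron would sit in an orbital with much s character. Turning the alkene pi bond into a carbon-carbon sigma bond should be strongly exothermic, so the transition state should be early with a long forming bond and a low intrinsic barrier. The forecaster expected the two fused five-membered rings to widen the exocyclic angles at the ring carbons, and it reasoned that this would raise the barrier somewhat. Swinging the allyl group toward the radical should cost energy, and freezing its rotations should add to the free energy barrier. The forecaster thought the tether would pull C1 and C3 toward each other, which would make the forming bond slightly shorter than in an intermolecular addition.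

The optimised transition state has a C1-C3 separation of 2.27 Å in the transition structure and C9-C1 measuring 1.35 Å in the transition state. The guess of 2.28 Å for C1-C3 is 0.01 Å longer than the calculated value. For comparison, the computation finds a C9-C1 separation of 1.32 Å at the path's reactant end and C9-C1 measuring 1.48 Å at the path's product end.

The source of the geometries and energies is the neural network potential OrbMol v2. Barriers start from the minimum on the reactant side, in gas-phase free energy (low modes treated after Grimme, at 298 K and 1 atm). The step comes with a 3.6 kcal/mol barrier. The blind guess of 7.5 kcal/mol for the barrier lies 3.9 kcal/mol over the calculated value. For the whole step the calculation reports a reaction energy of -31.9 kcal/mol, from one end of the path to the other. The barrier belongs to a single starting conformer. The potential imitates ωB97M-V/def2-TZVPD.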